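`C[C:5](=[O:8])/[C:6](C)=[CH:9]/C`

What does this step do to its bonds, and how far is its barrier corrected?

Look at the bonds to be made and changed, C9-O8, C6-C9, C5-C6 and C5-O8, in `C[C:5](=[O:8])/[C:6](C)=[CH:9]/C>>C[C:5]1=[C:6](C)[CH:9](C)[O:8]1`. The steps of one class all share one pattern of changing bonds between the same elements; in this step a carbon-oxygen bond forms, a carbon-carbon single bond becomes a double bond, a carbon-carbon double bond becomes a single bond and a carbon-oxygen double bond becomes a single bond; the members are steps that start from one molecule, taken from a public data set and computed anew. Membership goes by the changing bonds and by which of them share an atom, not by what else the molecule bears; the largest member has 8 non-hydrogen atoms.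

The reactant is an open chain, an unsaturated ketone with no ring. C5 is the carbonyl carbon: it carries a methyl group, a double bond to O8 and a single bond to C6. C6 carries another methyl group and a double bond to C9. C9 carries one hydrogen and a methyl group of its own. O8 is bonded to C5 alone, at one end of the chain of reacting atoms, and C9 stands at the other end. The new bond C9-O8 joins these two ends. C6-C9 drops to a single bond, C5-C6 rises to a double bond, and C5-O8 drops to a single bond. At the saddle point the reacting atoms C5, C6, C9 and O8 form a ring. The product is a cyclic ether whose ring holds O8 between C5 and C9, with the one double bond of the ring at C5-C6; C9 now bears hydrogen, methyl, C6 and O8.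

B3LYP-D3(BJ)/def2-SVP, gas phase, for energies, geometries and harmonic frequencies alike; in this class one molecule passes through the saddle point, and both barriers count from the minimum at the reactant end of the path. To the electronic barrier is added the change in zero-point energy, the energy that a molecule's vibrations keep even at absolute zero. With zero-point energy the barrier of this step reads 48.0 kcal/mol, in electronic energy 49.5 kcal/mol: they differ by the correction, -1.5 kcal/mol. Over 108 counted steps of the class: a median correction of -0.9 kcal/mol, -1.6 kcal/mol to -0.3 kcal/mol for four in five; this step's correction lies inside that range. To estimate a further step of this class, take 0.9 kcal/mol off its electronic barrier and expect to be within 0.7 kcal/mol, as for at least four in five counted steps. For this step the median correction gives 48.6 kcal/mol, the computed barrier 48.0 kcal/mol: a gap of 0.6 kcal/mol, inside the margin.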